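`C/[CH:8]=[CH:3]\[CH:5]=[O:1].C/[CH:4]=[CH:2]\c1ccco1`

I start with the ring of atoms in which the bonds change. At the saddle point the reacting atoms form a ring of six atoms: O1, C5, C3, C8, C4 and C2. The reaction as drawn is `C/[CH:8]=[CH:3]\[CH:5]=[O:1].C/[CH:4]=[CH:2]\c1ccco1>>C[C@@H:8]1[CH:3]=[CH:5][O:1][C@H:2](c2ccco2)[C@@H:4]1C`. The transition state is exo, with methyl as the reference group.

As drawn, from left to right, this step is a hetero-Diels-Alder reaction of a heterodiene with an alkene.

Now I read the structures. C8 carries a methyl group, and so does C4. C2 carries the furan ring. O1 is the carbonyl oxygen on C5. C8-C4 forms. O1-C2 forms. Those are the two new bonds. C8-C3 drops to a single bond. C5-O1 drops to a single bond. C4-C2 drops to a single bond. C3-C5 rises to a double bond. So the product holds a new six-membered ring with O1 in it, and the furan ring stays on C2.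

That settles the bonds. I turn to the energies. The saddle point and the minima on both sides were optimised at B3LYP-D3(BJ)/def2-SVP. Every other level here is a single point on those geometries. How high is the barrier at each level? What reaction energy does each one give? How far does each barrier stand from the value at the geometry's own level?

The level is B3LYP-D3(BJ)/def2-SVP in the gas phase, the energies are given in electronic energy and a barrier is counted from the separated molecules, unless something else is named. For the geometry's own level, the calculation gives a barrier of 20.2 kcal/mol in electronic energy above the separated molecules at B3LYP-D3(BJ)/def2-SVP in the gas phase. The level that differs in its basis set alone comes next, with a barrier of 19.3 kcal/mol in electronic energy above the separated molecules at B3LYP-D3(BJ)/6-31G(d)//B3LYP-D3(BJ)/def2-SVP in the gas phase. Then I take the level that differs in its functional alone, with a barrier of 18.8 kcal/mol in electronic energy above the separated molecules at PBE0-D3(BJ)/def2-SVP//B3LYP-D3(BJ)/def2-SVP in the gas phase. I end the barriers with the level that differs in both, which gives a barrier of 27.5 kcal/mol in electronic energy above the separated molecules at ωB97X-D/def2-TZVP//B3LYP-D3(BJ)/def2-SVP in the gas phase.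

Now the product side. I begin again at the geometry's own level, with a reaction energy of -24.0 kcal/mol in electronic energy between the separate, relaxed molecules of the two sides at B3LYP-D3(BJ)/def2-SVP in the gas phase. The level with the other basis set gives a reaction energy of -23.6 kcal/mol in electronic energy between the separate, relaxed molecules of the two sides at B3LYP-D3(BJ)/6-31G(d)//B3LYP-D3(BJ)/def2-SVP in the gas phase. The level with the other functional gives a reaction energy of -33.0 kcal/mol in electronic energy between the separate, relaxed molecules of the two sides at PBE0-D3(BJ)/def2-SVP//B3LYP-D3(BJ)/def2-SVP in the gas phase. The level that differs in both gives a reaction energy of -26.5 kcal/mol in electronic energy between the separate, relaxed molecules of the two sides at ωB97X-D/def2-TZVP//B3LYP-D3(BJ)/def2-SVP in the gas phase.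

Now the shifts, in the same order. In electronic energy in the gas phase, the change from B3LYP-D3(BJ)/def2-SVP to B3LYP-D3(BJ)/6-31G(d)//B3LYP-D3(BJ)/def2-SVP moves the barrier, counted from the separated molecules, by 0.9 kcal/mol: the two values count as about the same. Next, in electronic energy in the gas phase, the change from B3LYP-D3(BJ)/def2-SVP to PBE0-D3(BJ)/def2-SVP//B3LYP-D3(BJ)/def2-SVP lowers the barrier, counted from the separated molecules, by 1.4 kcal/mol. And finally, in electronic energy in the gas phase, the change from B3LYP-D3(BJ)/def2-SVP to ωB97X-D/def2-TZVP//B3LYP-D3(BJ)/def2-SVP raises the barrier, counted from the separated molecules, by 7.3 kcal/mol.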